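`c1ccc(-[c:1]2[n:3][n:2][cH:7][n:8][n:10]2)nc1.C[C:5]#[CH:11]>>C[C:5]1=[CH:11][C@H:7]2[N:2]=[N:3][C@:1]1(c1ccccn1)[N:10]=[N:8]2`

`Br[c:1]1[n:3][n:2][cH:7][n:8][n:10]1.C[C:5]#[CH:11]>>C[C:5]1=[CH:11][C@H:7]2[N:2]=[N:3][C@:1]1(Br)[N:10]=[N:8]2`

The two reactions drawn here belong to one class: read from left to right, each is a Diels-Alder reaction of an azine with an alkyne.

Same in both reactions: the partner, propyne, and the core of the other molecule, a tetrazine, which is a six-membered ring of four nitrogens and two carbons. Around that ring the atoms run C1, N3, N2, C7, N8, N10 and back to C1. C7 carries hydrogen. In propyne, C5 carries the methyl group and C11 carries hydrogen. The alkyne adds across the two ring carbons: C1-C5 forms and C7-C11 forms, the same two new bonds in the 2-pyridyl member and the bromo member. As drawn, no bond breaks and no atom leaves. The bond types do change in the drawing: C1-N3, C1-N10, N2-C7 and N8-C7 each drop to a single bond, N3-N2 and N10-N8 each rise to a double bond, and C5-C11 drops to a double bond. The one changed group sits on C1: in the 2-pyridyl member it is a 2-pyridyl group, attached through the pyridine carbon next to the ring nitrogen, and in the bromo member it is a bromine atom. So the group stands directly on a reacting atom, one that gains a bond. Each product is a bicyclic ring system with C1 and C7 as bridgeheads, linked by three two-atom bridges: N3-N2, N10-N8 and C5-C11, each a double bond. C1 keeps its group, and the methyl-bearing C5 is bonded to it.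

The kind of energy and the level stay the same throughout: electronic energy, at B3LYP-D3(BJ)/def2-SVP; both media use one set of geometries, optimised in the gas phase; two barriers that lie 1.0 kcal/mol or less apart count as too close to call; for either member a barrier is the height above the separated molecules.

In the gas phase one finds a barrier of 11.4 kcal/mol for the 2-pyridyl member and of 13.3 kcal/mol for the bromo member; between the two lies a gap of 1.9 kcal/mol, the 2-pyridyl member being the lower.

The 2-pyridyl member's barrier stands at 11.9 kcal/mol and the bromo member's at 13.2 kcal/mol in a conductor-like polarizable continuum model of acetonitrile: the two lie 1.3 kcal/mol apart, and the 2-pyridyl member has the lower barrier.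

The 2-pyridyl member's barrier moves by +0.5 kcal/mol from the gas phase to the conductor-like model of acetonitrile, the bromo member's by -0.1 kcal/mol; with its sign, as the bromo member's barrier less the 2-pyridyl member's, the gap reads +1.9 kcal/mol and then +1.3 kcal/mol: a move of 0.6 kcal/mol.

With 50 pairs of 50 reactions of this class counted, a gap moves by 0.6 kcal/mol in the median where a barrier moves by 0.4 kcal/mol (sizes alone), and by 1.1 kcal/mol or less in eight pairs of ten; counted over the 22 pairs whose gap is called in the gas phase: the same order in the conductor-like model of acetonitrile in 14, the other order in 1, too close to call in 7; this pair is among those counted.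

For a further pair of this class, what the gap is in the gas phase serves as the estimate in the conductor-like model of acetonitrile, and eight of ten stay within 1.1 kcal/mol of that; a barrier by itself moves by 0.4 kcal/mol in the median, no further than a gap (0.6 kcal/mol); the 1.1 kcal/mol comes from the spread of the gaps' moves and says nothing of the error of the continuum model.

Here the gap moves by 0.6 kcal/mol, which is within the allowance of 1.1 kcal/mol; the order of the two holds, with the 2-pyridyl member the lower in the gas phase as in the conductor-like model of acetonitrile.

How often such an estimate holds was counted on some computed cases of the class; for further cases it may hold less often.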